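On the left of `COC(=O)C[C:7](=[CH2:4])[C:8](C(=O)OC)=[N+:9]=[N-:2]>>COC(=O)C[C:7]1=[C:8](C(=O)OC)[N:9]=[N:2][CH2:4]1`, C8 carries a methyl ester group and the diazo unit, and its neighbour C7 carries a methylene group that bears another methyl ester group. As drawn, from left to right, this step is a 1,5-electrocyclisation of a vinyldiazo compound to a 3H-pyrazole. The reactant, `[CH2:4]=[C:7](CC(=O)OC)[C:8](=[N+:9]=[N-:2])C(=O)OC`, is an open chain with no ring. Its alkene joins C7 to the methylene end C4, which bears two hydrogens and no other substituent. C7 and C8 are linked by a bond drawn single, and this link ties the alkene to the diazo unit. That unit runs from C8 through N9 to the terminal N2; as drawn, N9 has a formal positive charge and N2 a formal negative charge. One ester group thus sits directly on C8, while the other stands one methylene away from C7, and C4, N9 and N2 carry no substituent of any kind. The chain C4, C7, C8, N9, N2 holds five atoms, and its two ends are C4 and N2, so a bond between those ends closes a ring. C4-N2 forms. In the same step, C4-C7 and C8-N9 drop to single bonds and C7-C8 rises to a double bond. N9-N2 is drawn as a double bond on both sides. No hydrogen changes its place, and neither ester group is touched, so the two structures are isomers. The product, `COC(=O)C[C:7]1=[C:8](C(=O)OC)[N:9]=[N:2][CH2:4]1`, is a neutral five-membered ring with no formal charges, in which C4 is a ring methylene bonded to N2, and the alkene of the ring carries the ester group on C8 and the ester-bearing methylene group on C7. Both barriers are electronic energies in the gas phase, counted from the reactant at its lowest located minimum, on geometries from B3LYP-D3(BJ)/def2-SVP. Between M06-2X/def2-TZVP and ωB97M-V/def2-TZVP this step's barrier moves by -3.3 kcal/mol: from 31.8 kcal/mol to 28.5 kcal/mol. Among the 54 steps of its class computed alike the median move is -3.4 kcal/mol; between -3.8 kcal/mol and -3.0 kcal/mol lie eight of ten: this step lies inside that span. The barrier at M06-2X/def2-TZVP with the class's median added came within 0.4 kcal/mol of the barrier at ωB97M-V/def2-TZVP in eight of ten or more of these steps: allow for as much on a next step of the class. On this step itself 31.8 kcal/mol with the median added gives 28.4 kcal/mol, 0.1 kcal/mol from the 28.5 kcal/mol at ωB97M-V/def2-TZVP: within that allowance; taken as it is, the barrier at M06-2X/def2-TZVP misses that at ωB97M-V/def2-TZVP by 3.3 kcal/mol; this step is one of the 54 steps counted.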